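`CO[C:8]1=[CH:4]C[CH:7]=[CH:6]1.N#C/[CH:2]=[CH:5]\C#N`

Student: How high is the barrier of this cycloaddition, and how does the number depend on the level that a paper quotes?

Tutor: Start with the ring of atoms in which the bonds change. At the saddle point the reacting atoms C4, C8, C6, C7, C5 and C2 form a ring of six, and its shape is exo. Four of these atoms come from the diene `CO[C:8]1=[CH:4]C[CH:7]=[CH:6]1`, where C8 carries the methoxy group. The other two, C2 and C5, come from the alkene `N#C/[CH:2]=[CH:5]\C#N`, and each of them bears a cyano group. Read the changes off the drawn structures. C4-C2 forms and C7-C5 forms. C4-C8 drops to a single bond, C6-C7 drops to a single bond, and C2-C5 drops to a single bond. C8-C6 rises to a double bond. What comes out is the bicyclic product `COC1=C[C@@H]2C[C@H]1[C@@H](C#N)[C@H]2C#N`.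

Now to the energies, and for them a convention is needed: the level is B3LYP-D3(BJ)/def2-SVP in the gas phase and the energies are given in electronic energy, unless something else is named; a barrier is counted from the separated molecules. The saddle point and the minima on both sides were optimised at that level, and every other level is a single point on those same geometries. What does each level give for the barrier? For this saddle point, the barrier in electronic energy above the separated molecules in the gas phase, always with the saddle point and the minima on both sides as optimised at B3LYP-D3(BJ)/def2-SVP, comes to 5.4 kcal/mol at B3LYP-D3(BJ)/def2-SVP, 8.8 kcal/mol at B3LYP-D3(BJ)/def2-TZVP and 2.0 kcal/mol at PBE0-D3(BJ)/def2-SVP.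

What does each level give for the reaction energy? The geometry's own level yields a -29.0 kcal/mol reaction energy in electronic energy between the separate, relaxed molecules of the two sides at B3LYP-D3(BJ)/def2-SVP in the gas phase. With the other basis set the result is a -23.1 kcal/mol reaction energy in electronic energy between the separate, relaxed molecules of the two sides at B3LYP-D3(BJ)/def2-TZVP//B3LYP-D3(BJ)/def2-SVP in the gas phase. The third level returns a -39.4 kcal/mol reaction energy in electronic energy between the separate, relaxed molecules of the two sides at PBE0-D3(BJ)/def2-SVP//B3LYP-D3(BJ)/def2-SVP in the gas phase.

How far does each barrier stand from that of the geometry's own level? Take the basis set first: going from B3LYP-D3(BJ)/def2-SVP to B3LYP-D3(BJ)/def2-TZVP//B3LYP-D3(BJ)/def2-SVP, in electronic energy in the gas phase, raises the barrier, counted from the separated molecules, by 3.4 kcal/mol. Then the third level: going from B3LYP-D3(BJ)/def2-SVP to PBE0-D3(BJ)/def2-SVP//B3LYP-D3(BJ)/def2-SVP, in electronic energy in the gas phase, lowers the barrier, counted from the separated molecules, by 3.3 kcal/mol. Outside that comparison, ωB97M-V/def2-TZVP, which benchmarks usually find more accurate, gives this step a barrier of 10.2 kcal/mol and a reaction energy of -33.8 kcal/mol on the same geometries.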